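This case begins with the frontier orbital energies of the two molecules in `C[C:9](C)=[S+:3][O-:7].FC(F)C[C:4]#[CH:2]>>C[C:9]1(C)[S:3][O:7][CH:2]=[C:4]1CC(F)F`. The step drawn here, read from left to right, is a 1,3-dipolar cycloaddition of a sulfine (a thiocarbonyl oxide) to an alkyne. As drawn, partner A is `C[C:9](C)=[S+:3][O-:7]`, which bears S3, O7 and C9, and partner B is `[CH:2]#[C:4]CC(F)F`, which bears C2 and C4. For partner A the calculation places the HOMO of partner A at -6.4 eV at B3LYP-D3(BJ)/def2-SVP and the LUMO of partner A at -1.8 eV at B3LYP-D3(BJ)/def2-SVP. Partner B has the HOMO of partner B at -7.8 eV at B3LYP-D3(BJ)/def2-SVP and the LUMO of partner B at 0.7 eV at B3LYP-D3(BJ)/def2-SVP. Which occupied orbital faces which empty one across the narrower gap? The gap from the HOMO of partner A to the LUMO of partner B at B3LYP-D3(BJ)/def2-SVP, 7.1 eV, is larger than the gap from the HOMO of partner B to the LUMO of partner A at B3LYP-D3(BJ)/def2-SVP, 6.0 eV.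

Now the structures. Two methyl groups sit on C9, which is doubly bonded to S3, and S3 carries O7, with a positive formal charge on sulfur and a negative one on oxygen. In partner B, C2 is the terminal alkyne carbon and bears hydrogen, while C4 bears the difluoroethyl group. Two bonds form: C9-C4 and O7-C2. The drawn C9-S3 double bond drops to a single bond, and the C4-C2 triple bond drops to a double bond. The product is a five-membered ring. Do the new bonds arise in one stage? Which of them has come further at the saddle point, and how high is the climb to it?

At the transition state the reacting atoms form a ring of five atoms. The optimised structure shows lengths of 2.31 Å for C9-C4 and 2.05 Å for O7-C2 at the transition state. The product has C9-C4 at 1.53 Å at the product end of the path and O7-C2 at 1.35 Å. How far has each bond come? Here, by bond order is meant the Wiberg bond order in the IAO basis, by charge the IAO charge, at B3LYP-D3(BJ)/def2-SVP. The saddle point carries a C9-C4 bond order of 0.31 at the transition state and an O7-C2 bond order of 0.35. The drawn multiple bonds stand at a C9-S3 bond order of 1.31 and a C4-C2 bond order of 2.46. In the calculation, the two forming bonds have made 31% of their change in bond order on average. C9-C4 and O7-C2 are about equally far along at the transition state. Where does this point lie between reactant and product? The saddle point is early, and the path runs in one stage.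

What does it cost to bend each partner into shape? The level is ωB97M-V/def2-TZVP//B3LYP-D3(BJ)/def2-SVP in the gas phase, the energies are given in free energy (low modes after Grimme, 1 M) and a barrier is counted from the separated molecules, unless something else is named. The electronic distortion energy of partner B at B3LYP-D3(BJ)/def2-SVP in the gas phase, 10.9 kcal/mol, is smaller than that of partner A, 15.2 kcal/mol. Against this stands an electronic interaction energy of -11.2 kcal/mol between the two distorted partners at the transition state at B3LYP-D3(BJ)/def2-SVP in the gas phase.

How high is the climb? The calculation gives a barrier that comes to 37.7 kcal/mol in free energy (low modes after Grimme, 1 M) above the separated molecules at ωB97M-V/def2-TZVP//B3LYP-D3(BJ)/def2-SVP in the gas phase. The step ends with a -29.7 kcal/mol reaction energy in free energy (low modes after Grimme, 1 M) between the separate, relaxed molecules of the two sides at ωB97M-V/def2-TZVP//B3LYP-D3(BJ)/def2-SVP in the gas phase.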